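One group is swapped and nothing else: the 3-furyl member is `CO[C:2]1=[C:5](OC)[C@@H:7](c2ccoc2)[C:8]1=O` and the cyclopropyl member is `CO[C:2]1=[C:5](OC)[C@H:7](C2CC2)[C:8]1=O`, and the sole difference lies in what hangs on C7. Any claim about that group needs the reaction itself read with care. For the 3-furyl member it is drawn as `CO[C:2]1=[C:5](OC)[C@@H:7](c2ccoc2)[C:8]1=O>>CO[C:2](/[C:5](OC)=[CH:7]/c1ccoc1)=[C:8]=O`, and the cyclopropyl member is drawn the same way. C8-C7 breaks and the ring opens. C5-C7 rises to a double bond, C8-C2 rises to a double bond, and C2-C5 drops to a single bond.

Where, then, does the varied group sit? On C7, which is one end of the breaking bond and also one end of C5-C7. So the change stands on a reacting atom itself, and at no distance from the bonds that change. That placing alone settles nothing. Three things have to be known. Does the barrier differ between the two members at all, and in which direction? Do the transition states differ at the atoms of the breaking bond? Does the end of the path differ?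

Take the barrier. Any barrier needs its terms fixed: what follows is electronic energy at ωB97M-V/def2-TZVP on geometries from B3LYP-D3(BJ)/def2-SVP in the gas phase, with each barrier counted from the minimum at the reactant end of the path, wherever nothing else is named. In the calculation, going from the cyclopropyl member to the 3-furyl member lowers the barrier in electronic energy above the minimum at the reactant end of the path at ωB97M-V/def2-TZVP//B3LYP-D3(BJ)/def2-SVP in the gas phase by 2.2 kcal/mol, from 29.8 kcal/mol to 27.6 kcal/mol.

A gap between two barriers is a statement about two energies alone. What do the saddle points themselves look like? The terms need fixing here too: the charges are IAO charges and the bond orders are of Wiberg's kind, in the IAO basis, at B3LYP-D3(BJ)/def2-SVP. As for the place of the saddle point on the path, the transition state is late in both members.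

The bond to ask about next is C8-C7, the one that breaks, with the varied group on its C7 end. What charge does each of its two ends carry at the saddle point, in the one member and in the other? The two members are about the same in the charge on C8 and the charge on C7, all at the transition state. That is the finding for these two atoms, and nothing further is read into it.

What about the far end of the path? In both members the ring is gone there, and C7 carries its group on a double bond to C5. Do the two open forms lie at the same energy relative to their rings? The reaction energy in electronic energy between the minima at the two ends of the path at ωB97M-V/def2-TZVP//B3LYP-D3(BJ)/def2-SVP in the gas phase for the 3-furyl member, 16.7 kcal/mol, is lower than that for the cyclopropyl member, 18.6 kcal/mol.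

One doubt remains: how far does the gap between the barriers depend on the method? The 3-furyl member has a barrier for the 3-furyl member of 21.9 kcal/mol in electronic energy above the minimum at the reactant end of the path at B3LYP-D3(BJ)/def2-SVP in the gas phase. The cyclopropyl member has a barrier for the cyclopropyl member of 25.3 kcal/mol in electronic energy above the minimum at the reactant end of the path at B3LYP-D3(BJ)/def2-SVP in the gas phase.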